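Problem as set: take the rearrangement `[H]/N=[C:5](\C)[O:2]/[C:7](N)=[CH:9]/C>>[H]/N=[C:5](\C)[C@H:9](C)[C:7](N)=[O:2]`. How high is the barrier, and how long are the breaking bond C5-O2 and the forming bond C9-C5 at the transition state? The convention for the answer: barriers are counted from the reactant as the data set optimised it on its own; unless something else is named they are given in electronic energy, in the gas phase, at B3LYP-D3/TZVP. The saddle point and the energies, at B3LYP-D3/TZVP, come from the RGD1 data set, which assigned the saddle point to this reaction with a trained classifier and reports no path followed from it at a DFT level; ours, on the data set's geometries, are the bond orders and charges, at B3LYP-D3(BJ)/def2-SVP. The data set lists this step in the opposite direction: the side told here as the reactant is the one that it lists as the product, and the barrier told here is counted from the data set's own energies of the saddle point and of that side.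

Solution, working from the drawings. The reactant is `[H]/N=[C:5](\C)[O:2]/[C:7](N)=[CH:9]/C`. In it the imine carbon C5 carries a methyl group and is bonded to O2. O2 in turn is bonded to C7, which bears an amino group and a double bond to C9. C9 carries a methyl group and one hydrogen. The product is `[H]/N=[C:5](\C)[C@H:9](C)[C:7](N)=[O:2]`. There C5 is bonded to C9, and C7 has a double bond to O2.

Bond bookkeeping comes next. C5-O2 breaks. C9-C5 forms. C9-C7 drops to a single bond. C7-O2 rises to a double bond. Only one atom, C7, stands between O2 and C9, so the reacting atoms C5, O2, C7 and C9 make a ring of four at the saddle point. Nothing leaves the molecule, and the product side is one molecule. C9 becomes a stereocentre in the product.

What would one estimate from the structures alone? The forecaster pictured the step as an attack of C9 on C5, with the oxygen expected to depart as the new carbonyl group is made at C7. The forecaster reasoned that the amino group on C7 pushes electron density toward C9, and that the imine nitrogen on C5 could accept density during the attack. It reasoned that a four-membered arrangement should cost a good deal, and that this cost should be tempered by the pairing of the two carbons and by a product expected to lie below the reactant. For the geometry, the forecaster expected C5-O2 to be stretched but not broken. The forecaster thought the new carbon-carbon contact would be the longer of the two distances, since the bond should be only partially made there.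

Now the height of the climb. For this case the calculation gives a barrier in electronic energy at B3LYP-D3/TZVP in the gas phase (above the reactant as the data set optimised it on its own) that comes to 47.7 kcal/mol. On the barrier: the blind forecast of 33.0 kcal/mol for the barrier in electronic energy at B3LYP-D3/TZVP in the gas phase (above the reactant as the data set optimised it on its own) lies 14.7 kcal/mol under the calculated value.

Next question: where does the product stand in energy? The calculation gives a reaction energy in electronic energy at B3LYP-D3/TZVP in the gas phase (between the molecules of the two sides, each as the data set optimised it on its own) that comes to -26.7 kcal/mol. For the way back it gives a 74.4 kcal/mol reverse barrier in electronic energy at B3LYP-D3/TZVP in the gas phase (above the product as the data set optimised it on its own).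

Then the geometry of the four-membered ring. The calculated saddle point has lengths of 1.70 Å for C5-O2 and 2.09 Å for C9-C5 at the transition state. On the breaking bond: the forecast of 1.95 Å for C5-O2 is 0.25 Å longer than the calculated value. On the forming bond: the forecast of 2.15 Å for C9-C5 is 0.06 Å longer than the calculated value and counts as a hit.

How far has each bond changed at the saddle point? A note to myself on definitions: the bond orders are of Wiberg's kind, in the IAO basis and the charges are IAO charges, at B3LYP-D3(BJ)/def2-SVP on the data set's geometries. The calculation gives a bond order of 0.55 for C5-O2 at the transition state and a bond order of 0.38 for C9-C5. As shares of the change between the two sides: C5-O2 has made 48% of its change in bond order, and C9-C5 has made 38% of its change in bond order. On the average of these: the two forming and breaking bonds have made 43% of their change in bond order on average, and the transition state is central. The two bonds that only change order are worth a look as well. For them the calculation gives a bond order of 1.21 for C9-C7 at the transition state and a bond order of 1.25 for C7-O2.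

Last, where does the charge sit in the ring? The calculation shows C5 with a charge of 0.34 e, C9 with a charge of -0.32 e and O2 with a charge of -0.43 e.

In short: a barrier of 47.7 kcal/mol in electronic energy at B3LYP-D3/TZVP in the gas phase (above the reactant as the data set optimised it on its own); C5-O2 at 1.70 Å and C9-C5 at 2.09 Å at the transition state.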